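Let us put the step on the board and read it slowly: `CC(=O)[N-:7]/[N+:5](C)=[N:4]/C(F)(F)F.CC(=O)[C:3]#[CH:8]>>CC(=O)[N:7]1[N:5](C)[N:4](C(F)(F)F)[C:3](C(C)=O)=[CH:8]1`. On the left stands a chain of three nitrogens, and each of them carries something different. N7 at one end bears an acetyl group and the formal negative charge. N5 in the middle bears a methyl group and the formal positive charge. N4 at the other end bears a trifluoromethyl group. The second partner, `[CH:8]#[C:3]C(C)=O`, has an acetyl group on C3, and C8 is the terminal carbon with its one hydrogen.

The step drawn here, read from left to right, is a 1,3-dipolar cycloaddition of an azimine to an alkyne.

What must change can be read from the drawing. N4 bonds to C3 and N7 bonds to C8, so two new bonds form and the three nitrogens and two carbons close up into a five-membered ring. N4-N5 drops to a single bond. The triple bond between C3 and C8 is drawn as a double bond in the ring. The substituents all stay where they are. The drawing pairs the trifluoromethyl end of the chain with the carbon that holds the acetyl group, and the acetylated nitrogen with the terminal carbon. The formal charges of the left-hand side are gone from the ring as drawn.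

That leaves us with open questions. How high is the transition state, and where along the path does it lie? Do the two new bonds change together or one after the other?

We need our conventions on the board now. For the energies, barriers are counted from the complex of the two partners; unless something else is named they are given in electronic energy, in the gas phase, at B3LYP-D3(BJ)/def2-SVP. For the bonds, the charges are IAO charges and the bond orders are of Wiberg's kind, in the IAO basis.

We go to the top of the climb and look at the two pairs of atoms that are to be joined. 39% into the stretch of the path in which the bonds change, the electronic energy at B3LYP-D3(BJ)/def2-SVP in the gas phase stands at 13.8 kcal/mol above the complex of the two partners; N4-C3 is 2.38 Å long (bond order 0.22), N7-C8 is 2.00 Å long (0.39). On the question of where this saddle point stands, the transition state lies at 39% of the stretch of the path in which the bonds change, and judged by how far the bond changes have come, the transition state is early.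

Now its height. The calculation gives a 13.8 kcal/mol barrier in electronic energy above the complex of the two partners at B3LYP-D3(BJ)/def2-SVP in the gas phase. Beside it we can write a 17.0 kcal/mol barrier in electronic energy above the complex of the two partners at ωB97M-V/def2-TZVP//B3LYP-D3(BJ)/def2-SVP in the gas phase.

What does the profile look like as a whole? The path has a single stage.

Next we take the two new bonds one at a time and ask how each one moves along the stretch. N7-C8 reaches half of its change at 48% of the stretch of the path in which the bonds change, and N4-C3 reaches half of its change at 64% of that stretch.

We walk on down the far side and look again at the same two pairs of atoms, now close to the limit of that stretch. 98% into the stretch of the path in which the bonds change, the electronic energy at B3LYP-D3(BJ)/def2-SVP in the gas phase stands at 33.0 kcal/mol below the complex of the two partners; N4-C3 is 1.54 Å long (bond order 0.95), N7-C8 is 1.43 Å long (1.05).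

At 98% of that stretch the path is not yet at its end: the energy there lies 26.8 kcal/mol above the minimum at the product end of the path. For the step overall we have a reaction energy of -59.8 kcal/mol in electronic energy between the minima at the two ends of the path at B3LYP-D3(BJ)/def2-SVP in the gas phase.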